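`C/[N+:1]([CH2-:7])=[CH:5]/C#N.CO[C:6](C)=[CH2:4]`

The bonds to make are C5-C6 and C7-C4, and the reaction that needs them is drawn as `C/[N+:1]([CH2-:7])=[CH:5]/C#N.CO[C:6](C)=[CH2:4]>>CO[C@@:6]1(C)[C@H:5](C#N)[N:1](C)[CH2:7][CH2:4]1`. The step drawn here, read from left to right, is a 1,3-dipolar cycloaddition of an azomethine ylide to an alkene. The ylide `[CH2-:7]/[N+:1](C)=[CH:5]\C#N` has a positively charged N1 at its centre. N1 carries a methyl group, a single bond to C7 and a double bond to C5. C7 is a methylene end with the negative charge on it. C5 carries one hydrogen and the cyano group. The alkene `[CH2:4]=[C:6](C)OC` is neutral, and its double bond joins C6 to C4. C6 carries a methoxy group and a methyl group, and C4 is a methylene end with two hydrogens. C5-C6 forms between the cyano-bearing carbon of the ylide and the substituted carbon of the alkene. C7-C4 forms between the two methylene ends. C6-C4 drops to a single bond, and so does N1-C5. The new ring in `CO[C@:6]1(C)[CH2:4][CH2:7][N:1](C)[C@H:5]1C#N` has five members: N1, C5, C6, C4 and C7. N1 is now a neutral amine nitrogen bearing the methyl group, C5 bears one hydrogen and the cyano group, C6 bears the methoxy and methyl groups, and C7 and C4 are adjacent methylene groups. The two barriers are taken from the separated molecules; one level serves throughout, B3LYP-D3(BJ)/def2-SVP, for geometries and harmonic frequencies too; free energies are for ideal gases at 1 atm each, 298.15 K; in this class two molecules meet at the saddle point. To reach a free energy of activation the electronic barrier is corrected for zero-point energy, for thermal enthalpy and, through minus the temperature times its change, for entropy. In electronic energy the barrier is 2.6 kcal/mol, in free energy 17.9 kcal/mol: this step's correction comes to +15.3 kcal/mol. Two molecules become one unit at the saddle point, so free motion turns into vibration: the entropy term alone comes to +14.4 kcal/mol. 170 steps counted for the class: a median correction of +14.3 kcal/mol, four in five between +13.3 kcal/mol and +15.2 kcal/mol; this step's correction lies over that range. Add 14.3 kcal/mol to a further step's electronic barrier to estimate its barrier in free energy; of the class's counted steps at least four in five lay within the margin, 1.0 kcal/mol. On this step the rule predicts 16.9 kcal/mol, the calculation finds 17.9 kcal/mol, 1.0 kcal/mol away, inside the margin; the margin is the greater distance from the median to an end of the range, so a step past the end nearer the median may still fall inside it.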